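`Br/[CH:3]=[CH:8]/[CH:1]=[CH2:5].COC(=O)[CH:2]=[CH2:7]>>COC(=O)[C@@H:2]1[C@@H:3](Br)[CH:8]=[CH:1][CH2:5][CH2:7]1`

`Br/[CH:3]=[CH:8]/[CH:1]=[CH2:5].NC(=O)[CH:2]=[CH2:7]>>NC(=O)[C@@H:2]1[C@@H:3](Br)[CH:8]=[CH:1][CH2:5][CH2:7]1`

The two reactions drawn here belong to one class: read from left to right, each is a Diels-Alder reaction.

Both the methoxycarbonyl member and the carbamoyl member start from the same diene, a chain of four carbons, C3, C8, C1 and C5, with double bonds between C3 and C8 and between C1 and C5, and a bromine atom on the end carbon C3. The partner in each case is an alkene of two carbons, the methylene end C7 and C2, and C2 carries the one group that differs. In the methoxycarbonyl member the group on C2 is methoxycarbonyl and the partner is methyl acrylate; in the carbamoyl member the group on C2 is carbamoyl and the partner is acrylamide. The bond changes as drawn are common to both reactions. Two new bonds form, C5-C7 and C3-C2, joining the ends of the diene to the two alkene carbons. C5-C1, C8-C3 and C7-C2 each drop to a single bond, and C1-C8 rises to a double bond. The varied group stands directly on a reacting atom: C2 gains the new bond to C3, the carbon bearing bromine. Each product is a cyclohexene, a ring of six carbons, C2, C3, C8, C1, C5 and C7, with its double bond between C1 and C8, bromine on C3 and the varied group on the neighbouring C2.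

Both members' barriers are counted from the separated molecules; each structure is the one optimised at B3LYP-D3(BJ)/def2-SVP, whatever the level of its energy; gaps of 1.0 kcal/mol or less are left uncalled; the numbers compared are electronic energies in the gas phase. The methoxycarbonyl member comes to a barrier of 15.6 kcal/mol at M06-2X/def2-TZVP, the carbamoyl member to one of 14.2 kcal/mol; between the two lies a gap of 1.4 kcal/mol, the carbamoyl member being the lower. The methoxycarbonyl member's barrier stands at 16.7 kcal/mol and the carbamoyl member's at 15.5 kcal/mol at ωB97M-V/def2-TZVP; between the two lies a gap of 1.2 kcal/mol, the carbamoyl member being the lower. The methoxycarbonyl member's barrier moves by +1.1 kcal/mol from M06-2X/def2-TZVP to ωB97M-V/def2-TZVP, the carbamoyl member's by +1.3 kcal/mol: the gap (the carbamoyl member's barrier less the methoxycarbonyl member's) goes from -1.4 kcal/mol to -1.2 kcal/mol and so moves by 0.2 kcal/mol. Across 3,577 counted pairs of 3,821 reactions in this class, the median size of a barrier's move is 0.8 kcal/mol, that of a gap's move 0.2 kcal/mol; 0.3 kcal/mol or less holds for eight of ten gaps; counted over the 1,957 pairs whose gap is called at M06-2X/def2-TZVP: the same order at ωB97M-V/def2-TZVP in 1,832, the other order in none, too close to call in 125; this pair is among those counted. As for a further pair of this class, the estimate of the gap at ωB97M-V/def2-TZVP is the gap at M06-2X/def2-TZVP, to within 0.3 kcal/mol in eight cases of ten; the barriers themselves move at least twice as far: 0.8 kcal/mol in the median against 0.2 kcal/mol; these numbers leave aside how near either level comes to the truth. This pair's own move of the gap, 0.2 kcal/mol, lies within the 0.3 kcal/mol of eight in ten; the carbamoyl member has the lower barrier at M06-2X/def2-TZVP and at ωB97M-V/def2-TZVP alike: the order holds.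

How often such an estimate holds was counted on some computed cases of the class; for further cases it may hold less often.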